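Let us put on the board what the forecaster could see, and what not. It could see the diketone `C#CC[C:6](=[O:1])[C:3](C)=O`, the product `C#CC/[C-:6]=[O+:1]/[C:3](C)=O`, and which bonds change. It saw no energy, no length and no bond order from the calculation.

We read the drawing for ourselves. C6 and C3 are the two neighbouring carbonyl carbons, and O1 is the carbonyl oxygen on C6. C6 carries the propargyl group, and C3 carries a methyl group and its own carbonyl oxygen. C3-O1 forms and C6-C3 breaks. In the product O1 bridges C6 and C3, drawn with a positive formal charge on O1 and a negative one on C6. The acetyl group has moved from carbon to oxygen, and the three reacting atoms make up a triangle on the way.

Now the reasoning from the structures alone. The forecaster reasoned that the diketone gives up a strong carbon-carbon bond and a carbonyl pi bond, and that it gets back only a weaker carbon-oxygen bond and some donation from O1 toward C6. The forecaster thought that the propargyl group would offer only weak help to the carbene centre. It reasoned that the lone pair on O1 would be partly tied up with the acetyl carbonyl. From this the forecaster expected a costly product and a correspondingly demanding climb. The forecaster expected the new carbon-oxygen bond to be still longer than a normal single bond at the saddle point, and it expected the carbon-carbon bond to be clearly stretched. The forecaster concluded that the transition state would look like the carbene side.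

We turn to the geometry. In the optimised diketone we find C6-C3 measuring 1.55 Å at the reactant end of the path. At the saddle point the same contact appears as C6-C3 measuring 1.88 Å at the transition state. On this distance, the forecast of 1.85 Å for C6-C3 is 0.03 Å shorter than the calculated value and counts as a hit. The other side of the triangle is the contact from the acetyl carbon to the oxygen, and the calculation has C3-O1 measuring 1.61 Å. The forecast of 1.75 Å for C3-O1 is 0.14 Å longer than the calculated value and counts as a hit. At the end of the path the carbene minimum shows C3-O1 measuring 1.44 Å at the product end of the path. The saddle point carries a single imaginary frequency of 398i cm-1, and the path runs in one stage.

How high is the climb? We fix the convention once: energies are given in electronic energy at ωB97M-V/def2-TZVP//B3LYP-D3(BJ)/def2-SVP in the gas phase, unless something else is named, and a barrier is counted from the minimum at the reactant end of the path. For the end point the calculation gives a 49.8 kcal/mol reaction energy in electronic energy between the minima at the two ends of the path at ωB97M-V/def2-TZVP//B3LYP-D3(BJ)/def2-SVP in the gas phase. The optimisation level itself yields a 65.7 kcal/mol barrier in electronic energy above the minimum at the reactant end of the path at B3LYP-D3(BJ)/def2-SVP in the gas phase. A second functional on the same geometries returns a 63.7 kcal/mol barrier in electronic energy above the minimum at the reactant end of the path at M06-2X/def2-TZVP//B3LYP-D3(BJ)/def2-SVP in the gas phase. Our reference value is a 62.9 kcal/mol barrier in electronic energy above the minimum at the reactant end of the path at ωB97M-V/def2-TZVP//B3LYP-D3(BJ)/def2-SVP in the gas phase. As to that height, the blind forecast of 62.0 kcal/mol for the barrier in electronic energy above the minimum at the reactant end of the path at ωB97M-V/def2-TZVP//B3LYP-D3(BJ)/def2-SVP in the gas phase lies 0.9 kcal/mol under the calculated value and counts as a hit.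

What remains is where on the path the saddle point sits, and for that we need bond orders. A word on definitions: charges are IAO charges and bond orders are Wiberg bond orders in the IAO basis, at B3LYP-D3(BJ)/def2-SVP. The triangle has a bond order of 0.57 for C3-O1 at the transition state and a bond order of 0.41 for C6-C3. Its third side, the old carbonyl bond, comes with a bond order of 1.58 for C6-O1. Expressed as progress, C3-O1 stands at 62% of its change in bond order, and C6-C3 stands at 56% of its change in bond order. We also note that on average the two forming and breaking bonds stand at 59% of their change in bond order. Regarding the position, the blind forecast that the transition state would be late does not hold: the saddle point is central.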